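In `C=[C:9](C)[NH:8]N.C/[N:1]=[CH:3]\N>>C=[C:9](C)[N:1](C)[C@H:3](N)[NH:8]N` the bonds that have to be made are C3-N8 and N1-C9, the bond that has to break is N8-C9, and C3-N1 drops to a single bond. The steps classed with this one are steps that start from two molecules, taken from a public data set and computed anew; they share one pattern of bonds with it: two carbon-nitrogen bonds form, a carbon-nitrogen bond breaks and a carbon-nitrogen double bond becomes a single bond. The sorting looks at the changing bonds and at which of them share an atom, at nothing beyond in the molecules; the members hold up to 10 non-hydrogen atoms. Of the two reacting molecules, the hydrazine has N8 bonded to one hydrogen, a terminal amino group and C9; C9 is the central carbon of an isopropenyl group, with a methyl group and a methylene end. The formamidine has its double bond between N1 and C3; N1 bears a methyl group, and C3 bears one hydrogen and an amino group, drawn on the same side of that double bond as the methyl group. C3 and N1 come from the formamidine, N8 and C9 from the hydrazine, and each new bond joins an atom of one molecule to an atom of the other. At the saddle point C3, N1, C9 and N8 are the reacting atoms, in a ring of four atoms. In the product C3 is a stereocentre bearing one hydrogen, the amino group, N1 and N8; N1 bears the methyl group, C3 and the isopropenyl group; and N8 bears C3 in place of C9. The two barriers told here count from the separated molecules; in this class two molecules meet at the saddle point; all at B3LYP-D3(BJ)/def2-SVP in the gas phase, the geometries and harmonic frequencies too. At absolute zero the vibrations still hold energy, the zero-point energy; its change up to the saddle point corrects the electronic barrier. +1.4 kcal/mol: that is the correction of this step, whose barrier is 53.2 kcal/mol in electronic energy and 54.6 kcal/mol with zero-point energy. Among 102 steps of this class the correction runs from +0.1 kcal/mol to +1.9 kcal/mol in four cases of five, with +1.2 kcal/mol as its median; the step told here lies inside that range. For a further step of the class: its electronic barrier plus 1.2 kcal/mol, margin 1.1 kcal/mol: enough in at least four of five counted steps. Applied here the rule yields 54.4 kcal/mol, the calculation 54.6 kcal/mol; that leaves 0.2 kcal/mol, which is inside the margin.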